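Start with the ring of `CCOC(=O)[C:6]1=[C:9](C(=O)OC)[C:7](=[O:4])[C:5](=[O:2])[O:8]1`. It has five atoms: the ring oxygen O8, the carbonyl carbons C5 and C7, and the two carbons of the ring double bond, C6 and C9. C5 sits between O8 and C7 and carries the carbonyl oxygen O2. C7 carries O4. An ethyl ester group sits on C6, and a methyl ester group sits on C9. As drawn, the reaction is `CCOC(=O)[C:6]1=[C:9](C(=O)OC)[C:7](=[O:4])[C:5](=[O:2])[O:8]1>>CCOC(=O)[C:6]([C:9](C(=O)OC)=[C:7]=[O:4])=[O:8].[C-:5]#[O+:2]`. As drawn, from left to right, this step is a loss of carbon monoxide from a furan-2,3-dione to an alpha-oxoketene. Two bonds break, O8-C5 and C5-C7, so C5 leaves the ring with O2 as carbon monoxide. In the drawn open-chain partner, C6 is a ketone carbon bearing O8, and C7 is the central carbon of a ketene bearing O4.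

The forecaster reasoned that C5-C7 should be a weak link, since both of its carbons would be electron poor. The forecaster expected C5-C7 to lengthen first, and it expected the stronger O8-C5 to trail behind. The forecaster pictured C5 held only through O8 once C5-C7 had given way. It pictured both motions in one passage over a single saddle, with no intermediate. The forecaster reasoned that the ring would have to open considerably before the ketene paid off. That should push the saddle past the midpoint. It assumed that the ester groups would keep the saddle from coming very late, so it concluded that the saddle would be central. The forecaster also guessed a height for the barrier from the class of the reaction.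

For the calculation, unless something else is named, an energy here is an electronic energy at B3LYP-D3(BJ)/def2-SVP in the gas phase, and a barrier is counted from the minimum at the reactant end of the path. By bond order is meant the Wiberg bond order in the IAO basis.

Where does the transition state lie? The transition state comes at 44% of the stretch of the path in which the bonds change. The two bonds to look at are O8-C5 and C5-C7: at 44% of the stretch of the path in which the bonds change the electronic energy at B3LYP-D3(BJ)/def2-SVP in the gas phase is 23.0 kcal/mol above the minimum at the reactant end of the path, with O8-C5 at 2.08 Å (bond order 0.24), C5-C7 at 2.07 Å (0.37). The climb comes out as a barrier of 23.0 kcal/mol in electronic energy above the minimum at the reactant end of the path at B3LYP-D3(BJ)/def2-SVP in the gas phase. Beside it stands a barrier of 22.9 kcal/mol in electronic energy above the minimum at the reactant end of the path at ωB97M-V/def2-TZVP//B3LYP-D3(BJ)/def2-SVP in the gas phase. The blind forecast of 30.0 kcal/mol for the barrier in electronic energy above the minimum at the reactant end of the path at B3LYP-D3(BJ)/def2-SVP in the gas phase came out 7.0 kcal/mol too high. On position, the blind forecast that the transition state would be central does not hold: judged by how far the bond changes have come, the transition state is late. The forecast that the path would run in one stage holds: the path runs in one stage.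

Do the two bonds change together or one after the other? O8-C5 is half changed at 23% of the stretch of the path in which the bonds change, and C5-C7 is half changed at 39% of that stretch. At the transition state, O8-C5 is further along than C5-C7. The blind forecast that C5-C7 would change before O8-C5 along the path is one that the numbers lean against: they put O8-C5 ahead, though not by enough on every measure for a firm call.

Now look again at O8-C5 and C5-C7: at 75% of the stretch of the path in which the bonds change the electronic energy at B3LYP-D3(BJ)/def2-SVP in the gas phase is 20.0 kcal/mol above the minimum at the reactant end of the path, with O8-C5 at 2.37 Å (bond order 0.09), C5-C7 at 2.50 Å (0.10). At 75% of that stretch the path is not yet at its end: the energy there lies 8.3 kcal/mol above the minimum at the product end of the path. The calculation gives a reaction energy of 11.7 kcal/mol in electronic energy between the minima at the two ends of the path at B3LYP-D3(BJ)/def2-SVP in the gas phase.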